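For the step `C[CH:5]=[CH2:8].[H]/[N:9]=[CH:2]/NO>>C[C:5]#[CH:8].ON[CH2:2][NH2:9]`, how high is the barrier, and how far does its value differ from level to level?

On the left, C5 carries a methyl group and H5, and it is double-bonded to C8, a methylene end that carries H8. In the other molecule, N9 carries one hydrogen and is double-bonded to C2, and C2 carries one hydrogen and a nitrogen that bears a hydroxyl group. On the right, the former H8 stands on C2 and the former H5 stands on N9. Two bonds form, H8-C2 and H5-N9, and two break, C8-H8 and C5-H5. C2-N9 drops to a single bond, and C5-C8, drawn double on the left, is drawn triple on the right.

The saddle point and the minima on both sides were optimised at B3LYP-D3(BJ)/def2-SVP in the gas phase. At that saddle point the reacting atoms C5, H5, N9, C2, H8 and C8 form a ring of six atoms. Every other level here is a single point on those geometries. Three questions are open. What does each level give for the barrier, what does it give for the reaction energy, and how large is the shift against the level of the geometries?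

What follows is electronic energy at B3LYP-D3(BJ)/def2-SVP in the gas phase wherever nothing else is named, with each barrier counted from the separated molecules. The calculation yields a barrier in electronic energy above the separated molecules at B3LYP-D3(BJ)/def2-SVP in the gas phase that comes to 61.3 kcal/mol. The step carries a 27.5 kcal/mol reaction energy in electronic energy between the separate, relaxed molecules of the two sides at B3LYP-D3(BJ)/def2-SVP in the gas phase. As for the dispersion term, at B3LYP-D3(BJ)/def2-SVP, in electronic energy, the D3(BJ) dispersion term lowers the barrier, counted from the separated molecules, by 4.1 kcal/mol.

The next level on these geometries is B3LYP/def2-SVP. It assigns the saddle point a barrier in electronic energy above the separated molecules at B3LYP/def2-SVP//B3LYP-D3(BJ)/def2-SVP in the gas phase that comes to 65.3 kcal/mol. For the two sides of the step it assigns a 27.1 kcal/mol reaction energy in electronic energy between the separate, relaxed molecules of the two sides at B3LYP/def2-SVP//B3LYP-D3(BJ)/def2-SVP in the gas phase.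

The third level changes both functional and basis set. The saddle point now stands at a barrier in electronic energy above the separated molecules at M06-2X/def2-TZVP//B3LYP-D3(BJ)/def2-SVP in the gas phase that comes to 67.1 kcal/mol. The two sides are separated by a 21.3 kcal/mol reaction energy in electronic energy between the separate, relaxed molecules of the two sides at M06-2X/def2-TZVP//B3LYP-D3(BJ)/def2-SVP in the gas phase. Going from B3LYP-D3(BJ)/def2-SVP to M06-2X/def2-TZVP//B3LYP-D3(BJ)/def2-SVP, in electronic energy in the gas phase, raises the barrier, counted from the separated molecules, by 5.8 kcal/mol.

The fourth level keeps that basis set and changes the functional once again. Here the step shows a barrier in electronic energy above the separated molecules at ωB97M-V/def2-TZVP//B3LYP-D3(BJ)/def2-SVP in the gas phase that comes to 68.9 kcal/mol. Its two sides come with a 23.0 kcal/mol reaction energy in electronic energy between the separate, relaxed molecules of the two sides at ωB97M-V/def2-TZVP//B3LYP-D3(BJ)/def2-SVP in the gas phase. Against the level of the geometries, going from B3LYP-D3(BJ)/def2-SVP to ωB97M-V/def2-TZVP//B3LYP-D3(BJ)/def2-SVP, in electronic energy in the gas phase, raises the barrier, counted from the separated molecules, by 7.6 kcal/mol.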